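Compound P, `O=[N+]([O-])c1cc[c:1]([C:2](=[O:5])[NH:7][c:6]2cc(-c3ccccc3)nn2-c2ccccc2)[cH:4]c1`, opens at a nitro group on a benzene ring. Across that ring stands C1, which carries the carbonyl carbon C2; C2 is bonded to O5 and to N7, and N7 holds H7 and C6. C6 belongs to a pyrazole ring, whose adjacent ring nitrogen bears a phenyl group, and a ring carbon further round bears another phenyl group. Compound Q, `Cc1cc[c:9]([NH:12][C:10]([C@H](C)[C@@H]2CCc3c(C)cc(O)c(C)c3C2)=[O:11])cc1O`, opens at a benzene ring with a methyl group and a hydroxyl group on adjacent carbons. C9 of that ring carries N12, which holds H12 and joins the carbonyl carbon C10, and C10 is bonded to O11 and to a saturated carbon. That carbon bears a methyl group and a tetrahydronaphthalene unit whose aromatic ring has a hydroxyl group and its own methyl groups. In each the step is a rotation about the carbon-nitrogen bond of an N-aryl amide. At each axis a carbonyl carbon meets a nitrogen that holds hydrogen and an aromatic carbon. The neural network potential OrbMol v2 gave energies and geometries alike. The partners at the axis part ways: C2 carries an aromatic carbon where C10 carries a saturated one, and N7 meets a pyrazole ring where N12 meets a benzene ring. The molecules differ in more than the groups next to the axis. The nitro group of compound P and the fused rings of compound Q lie away from either axis. On N7, the atoms C6 and H7 serve as markers for the motion. C6 and H7 of compound P trade places: C6 is on the side of O5 in the form it leaves, H7 in the form it reaches. The angles about the axis come first, read from O5. The dihedral angle O5-C2-N7-H7 of compound P goes from about 165° in the form it leaves to 66° at the transition state and to about -5° in the form it reaches. The torsion angle O5-C2-N7-C6 of compound P moves from about 0° through -60° at the transition state to about -160°. At the transition state C6 and H7 of compound P straddle the carbonyl plane and lean toward O5. C2-N7 of compound P reads 1.45 Å at the transition state, against 1.37 Å in the form it leaves and 1.38 Å in the form it reaches. The sum of the three bond angles at N7 of compound P moves from 359° through about 335° at the transition state to 355°. The carbonyl carbon has its other bonds in view too. C2-C1 of compound P goes from 1.50 Å in the form it leaves to 1.49 Å at the transition state and to 1.50 Å in the form it reaches. In the form it leaves C2-O5 of compound P is 1.21 Å, at the transition state 1.20 Å, in the form it reaches 1.21 Å. The tilt about C2-C1, counted from flat, of compound P goes from about 25° in the form it leaves to about 5° at the transition state and to about 45° in the form it reaches. A turn about N7-C6 of compound P comes with the motion. The group joined through C2-C1 of compound P turns as well. The scale is gas-phase electronic energy, and a barrier counts from the first minimum. The motion requires a climb of 12.5 kcal/mol to the saddle point for compound P. One starting conformer of each molecule was followed. The end of compound P lies at 0.1 kcal/mol against the start, which counts as level. The potential was fitted to reproduce ωB97M-V/def2-TZVPD. Compound Q now takes the same walk, with C9 and H12 as the markers on N12. The side of O11 of compound Q is held by C9 in the form it leaves and by H12 in the form it reaches. C10-N12 of compound Q reads 1.45 Å at the transition state, against 1.37 Å in the form it leaves and 1.37 Å in the form it reaches. The group joined through C9-N12 of compound Q turns as well. The path passes through a saddle point 17.9 kcal/mol above the start for compound Q. Compound P passes over a barrier 5.4 kcal/mol lower than that of compound Q. The second minimum of compound Q sits 2.2 kcal/mol above the first. In each molecule one way over the top was computed, and more may exist.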